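Seeing `[CH2:3]=[O+:7][O-:5].C[Si](C)(C)O[CH:1]=[CH2:2]>>C[Si](C)(C)O[C@H:1]1[CH2:3][O:7][O:5][CH2:2]1`, the forecaster thought first of a dipole and its two ends. As drawn, from left to right, this step is a 1,3-dipolar cycloaddition of a carbonyl oxide to an alkene. Partner A is `[CH2:3]=[O+:7][O-:5]`, which bears C3, O5 and O7, and partner B is `[CH2:2]=[CH:1]O[Si](C)(C)C`, which bears C1 and C2. As drawn, C3 is the carbon of partner A, O5 its terminal oxygen and O7 its middle atom. The formal positive charge stands on O7 and the formal negative charge on O5. Partner B is an alkene: C1 carries the trimethylsiloxy group and C2 is the bare methylene end. The bonds that must form are C3-C1 and O5-C2. The product as drawn holds a five-membered ring with two adjacent oxygen atoms, and O7 stays bonded to both C3 and O5.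

The forecaster judged partner A a strongly electrophilic and unstable dipole. It reasoned that the silyloxy group would make partner B electron-rich, with the highest occupied orbital largest on C2. The forecaster mistook O5 for the electrophilic end, which in a carbonyl oxide is the carbon, and reasoned that O5 should therefore reach for C2, while positive charge should build on C1, where the lone pairs of the silyloxy oxygen would stabilize it. At the transition state O5-C2 should thus be noticeably shorter than C3-C1. The forecaster reasoned that so reactive a dipole and so activated an alkene should make the step strongly exothermic and its barrier easy to cross. The forecaster concluded that both forming bonds would still be long at the transition state, and that this point would lie early on the path.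

The level is ωB97X-D/def2-TZVP//B3LYP-D3(BJ)/def2-SVP in the gas phase and the energies are given in free energy (harmonic, 1 atm), unless something else is named; a barrier is counted from the complex of the two partners. The frontier orbitals come first. Partner B has the HOMO of partner B at -6.3 eV at B3LYP-D3(BJ)/def2-SVP, and partner A has the LUMO of partner A at -2.6 eV at B3LYP-D3(BJ)/def2-SVP. The gap from the HOMO of partner B to the LUMO of partner A at B3LYP-D3(BJ)/def2-SVP, 3.7 eV, is smaller than the gap from the HOMO of partner A to the LUMO of partner B at B3LYP-D3(BJ)/def2-SVP, 7.5 eV. Bringing the partners to the geometry of the saddle point has a price. The electronic distortion energy of partner A at B3LYP-D3(BJ)/def2-SVP in the gas phase, 5.5 kcal/mol, is larger than that of partner B, 4.4 kcal/mol. Against that price stands an electronic interaction energy of -15.3 kcal/mol between the two distorted partners at the transition state at B3LYP-D3(BJ)/def2-SVP in the gas phase. The path has a single stage. The whole step comes with a reaction energy in free energy (harmonic, 1 atm) between the minima at the two ends of the path at ωB97X-D/def2-TZVP//B3LYP-D3(BJ)/def2-SVP in the gas phase that comes to -50.8 kcal/mol. How high is the barrier on that path? The climb comes out as a barrier of 10.5 kcal/mol in free energy (harmonic, 1 atm) above the complex of the two partners at ωB97X-D/def2-TZVP//B3LYP-D3(BJ)/def2-SVP in the gas phase. The blind forecast of 7.0 kcal/mol for the barrier in free energy (harmonic, 1 atm) above the complex of the two partners at ωB97X-D/def2-TZVP//B3LYP-D3(BJ)/def2-SVP in the gas phase was 3.5 kcal/mol too low.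

Next comes the geometry of the saddle point. The optimised structure has C3-C1 at 2.32 Å at the transition state. The forecast of 2.60 Å for C3-C1 was 0.28 Å too long. For the oxygen-carbon contact the same structure has O5-C2 at 2.42 Å. The forecast of 2.10 Å for O5-C2 was 0.32 Å too short. The closed ring has C3-C1 at 1.53 Å at the product end of the path and O5-C2 at 1.43 Å.

The bond orders are of Wiberg's kind, in the IAO basis and the charges are IAO charges, at B3LYP-D3(BJ)/def2-SVP. How far have the bonds come? The saddle point carries C3-C1 with a bond order of 0.25 at the transition state and O5-C2 with a bond order of 0.20. C3-O7 and C1-C2 are drawn double in the partners and drop to single bonds in the product. The same structure carries C3-O7 with a bond order of 1.37 at the transition state and C1-C2 with a bond order of 1.61. C3-C1 and O5-C2 are about equally far along at the transition state, with a synchronicity of 0.91 at the transition state. C3-C1 has made 24% of its change in bond order at the transition state, and O5-C2 has made 20% of its change in bond order. On average the two forming bonds stand at 22% of their change in bond order. The blind forecast that the transition state would be early holds: the transition state is early.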